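The bonds to make and break stand between named atoms in this reaction: `COC(=O)CS(=O)(=O)[N:5]=[S@@:2](C)[CH2:9][CH3:3]>>[CH2:3]=[CH2:9].COC(=O)CS(=O)(=O)[NH:5][S:2]C`. The step drawn here, read from left to right, is a syn elimination of a sulfilimine over five centres, the nitrogen taking the beta hydrogen, giving an alkene and a sulfenamide. The reactant is a single molecule built around the sulfur S2. S2 is a stereocentre and carries three groups: a methyl group, an ethyl group attached through C9, and N5, drawn with a double bond to S2. C3 is the methyl end of that ethyl group, and H3 is one of its three hydrogens. N5 carries a sulfonyl group, whose sulfur is joined to a methylene that ends in a methyl ester. H3-N5 forms. H3-C3 and C9-S2 break. C3-C9 rises to a double bond. The products are ethene, made of C3 and C9, and the sulfenamide, in which N5 now bears the former H3 beside S2 and the sulfonyl group. S2 now bears only N5 and its methyl group, and the nitrogen-sulfur bond is drawn single. In this class one molecule passes through the saddle point; its barriers here are measured from the reactant at its lowest located minimum, at B3LYP-D3(BJ)/def2-SVP, gas phase, on that level's own geometries and harmonic frequencies. To the electronic barrier is added the change in zero-point energy, the energy that a molecule's vibrations keep even at absolute zero. On this step a correction of -4.0 kcal/mol links the electronic barrier, 25.3 kcal/mol, to the barrier with zero-point energy, 21.3 kcal/mol. 95 steps counted for the class: a median correction of -3.7 kcal/mol, four in five between -3.9 kcal/mol and -3.5 kcal/mol; this step's correction lies under that range. Once 3.7 kcal/mol was taken off, the electronic barrier came within the margin, 0.2 kcal/mol, of the barrier with zero-point energy in at least four of five counted steps; estimate a further step likewise. For this step the median correction gives 21.6 kcal/mol, the computed barrier 21.3 kcal/mol: a gap of 0.3 kcal/mol, outside the margin. With the geometries unchanged, a better level, ωB97M-V/def2-TZVP, gives this step an electronic barrier of 36.5 kcal/mol.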